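`CCOC(=O)[C:9]#[N+:5][S-:3].CN(C)[C:8]#[N:1]`

Study notes, one step, worked from the drawing. The ester group sits directly on C9, and C9 is triple-bonded to N5, which carries a formal plus charge and is bonded to S3, which carries a formal minus charge. In the other molecule a dimethylamino group sits on C8, and C8 is triple-bonded to N1, which bears no substituent. The whole step as drawn: `CCOC(=O)[C:9]#[N+:5][S-:3].CN(C)[C:8]#[N:1]>>CCOC(=O)[c:9]1[n:5][s:3][c:8](N(C)C)[n:1]1`.

The step drawn here, read from left to right, is a 1,3-dipolar cycloaddition of a nitrile sulfide to a cyano group. Partner A is `CCOC(=O)[C:9]#[N+:5][S-:3]`, which bears S3, N5 and C9, and partner B is `CN(C)[C:8]#[N:1]`, which bears N1 and C8. The atoms to watch are C9 and S3 on partner A, and C8 and N1 on partner B.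

Reading the product against the starting materials: C9-N1 forms and S3-C8 forms, two new bonds in the same step. The product is a five-membered ring. C9-N5 and N1-C8 start as triple bonds, and both stand in that ring at the end.

Open questions for this step. Does one new bond come further than the other by the transition state, and which one? Is there an intermediate between the two ends of the path? Which partner gives electrons, and what does it cost to bend each partner into shape? How high is the barrier, and where does the step end?

Geometry comes first. The optimised saddle structure has lengths of 1.93 Å for C9-N1 and 3.07 Å for S3-C8 at the transition state. For scale, the finished ring has a C9-N1 distance of 1.36 Å at the product end of the path and an S3-C8 distance of 1.78 Å.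

Bond orders come next. Bond orders are Wiberg bond orders in the IAO basis and charges are IAO charges, at B3LYP-D3(BJ)/def2-SVP. Back at the saddle point, the structure shows C9-N1 with a bond order of 0.38 at the transition state and S3-C8 with a bond order of 0.11. The two starting triple bonds show C9-N5 with a bond order of 2.11 and N1-C8 with a bond order of 2.51. As for progress, C9-N1 stands at 30% of its change in bond order, and S3-C8 stands at 10% of its change in bond order. Along the path S3-C8 lags behind C9-N1. On the path as a whole, the path has a single stage, and the transition state is early.

Now the electrons. Partner B has given up 0.18 e of charge at the transition state, and partner A has taken up 0.18 e of charge at the transition state.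

Then the energies, starting from the orbitals. The setting, unless another is named: enthalpy, ωB97M-V/def2-TZVP//B3LYP-D3(BJ)/def2-SVP, the gas phase, with a barrier measured from the complex of the two partners. For the two possible pairings of frontier orbitals, the gap from the HOMO of partner A to the LUMO of partner B at B3LYP-D3(BJ)/def2-SVP, 7.5 eV, is larger than the gap from the HOMO of partner B to the LUMO of partner A at B3LYP-D3(BJ)/def2-SVP, 4.3 eV.

What about the cost of bending each partner? The electronic distortion energy of partner B at B3LYP-D3(BJ)/def2-SVP in the gas phase, 1.7 kcal/mol, is smaller than that of partner A, 14.1 kcal/mol. Next comes an electronic interaction energy of -14.5 kcal/mol between the two distorted partners at the transition state at B3LYP-D3(BJ)/def2-SVP in the gas phase.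

How high is the climb? The calculation puts it at a 13.7 kcal/mol barrier at ωB97M-V/def2-TZVP//B3LYP-D3(BJ)/def2-SVP in the gas phase, in enthalpy, above the complex of the two partners. And the end of the step? The ring lies at a -57.8 kcal/mol reaction energy at ωB97M-V/def2-TZVP//B3LYP-D3(BJ)/def2-SVP in the gas phase, in enthalpy, between the minima at the two ends of the path.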